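Which groups sit at the reacting atoms? In `CC(=O)[N-:5][N+:3](C)=[CH2:7]`, the azomethine imine, N5 carries the formal negative charge and an acetyl group, and a single bond joins it to N3. N3 carries the formal positive charge and a methyl group, and a double bond joins it to C7, a methylene end with two hydrogens. In `COC(=O)O[CH:1]=[CH2:6]`, the alkene, the double bond runs between C1 and C6. C1 bears one hydrogen and the oxygen of a methyl carbonate group; C6 is a methylene end with two hydrogens.

What does the whole step look like as drawn? Written as one equation, it is `CC(=O)[N-:5][N+:3](C)=[CH2:7].COC(=O)O[CH:1]=[CH2:6]>>COC(=O)O[C@H:1]1[CH2:7][N:3](C)[N:5](C(C)=O)[CH2:6]1`. The step drawn here, read from left to right, is a 1,3-dipolar cycloaddition of an azomethine imine to an alkene.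

Which bonds change, and between which atoms? Two bonds form. C7-C1 forms between the methylene end of the azomethine imine and the carbon of the alkene that bears the carbonate oxygen. N5-C6 forms between the nitrogen with the acetyl group and the methylene end of the alkene. C7-N3 drops to a single bond, and C1-C6 drops to a single bond. Every atom of both molecules stays in the product.

What is new in the product? `COC(=O)O[C@H:1]1[CH2:7][N:3](C)[N:5](C(C)=O)[CH2:6]1` holds a new five-membered ring of C1, C7, N3, N5 and C6, with its two nitrogens side by side. The formal charges on N3 and N5 are gone. N3 keeps its methyl group and N5 its acetyl group, and C1, now a stereocentre, keeps its hydrogen and the carbonate oxygen.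

Both barriers are electronic energies in the gas phase, counted from the separated molecules, on geometries from B3LYP-D3(BJ)/def2-SVP. This step's barrier reads 5.9 kcal/mol at B3LYP-D3(BJ)/def2-SVP and 10.4 kcal/mol at B3LYP-D3(BJ)/def2-TZVP, a move by +4.5 kcal/mol. That move has a median of +4.2 kcal/mol in its class (95 steps computed alike) and runs from +3.5 kcal/mol to +5.0 kcal/mol in eight of ten: this step lies inside that span. A next step of this class computed alike: its barrier at B3LYP-D3(BJ)/def2-SVP plus the class's median, give or take 0.8 kcal/mol, is what to expect at B3LYP-D3(BJ)/def2-TZVP: it held in eight of ten or more of these steps. This step's own sum, 10.1 kcal/mol, misses its barrier at B3LYP-D3(BJ)/def2-TZVP by 0.3 kcal/mol: within the allowance; taken as it is, the barrier at B3LYP-D3(BJ)/def2-SVP misses that at B3LYP-D3(BJ)/def2-TZVP by 4.5 kcal/mol; this step is itself among the 95 steps counted.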